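Let us start with what stands on the board. The reactant `C/[CH:1]=[CH:2]\[CH2:7][O:9]/[CH:3]=[CH:5]/C1CCCC1` is a chain in which an ether oxygen, O9, links two alkene units. On one side O9 is bonded to the methylene carbon C7, which leads on to C2 and then C1, and C1 carries a methyl group. On the other side O9 is bonded to C3, which is doubly bonded to C5, and C5 carries a cyclopentyl ring. The product `C[C@@H:1]([CH:2]=[CH2:7])[C@H:5](C1CCCC1)[CH:3]=[O:9]` is an aldehyde with a vinyl group. Comparing the two drawings, C5-C1 forms and O9-C7 breaks. C3-O9 rises to a double bond and C7-C2 rises to a double bond. C5-C3 drops to a single bond and C2-C1 drops to a single bond. The reacting atoms make a ring of six atoms at the transition state, a chair.

What would one say from the drawings alone? The forecaster reasoned that the methyl group and the cyclopentyl group both sit on the two carbons that must meet, so the barrier should come out somewhat above that of an unsubstituted parent. It saw no strong donor or acceptor that could stabilise the transition state. The forecaster expected the carbon-oxygen bond to loosen ahead of the new carbon-carbon bond. The forecaster judged the reaction to be exothermic since a carbonyl group is created, and it expected an early transition state with the forming bond still long. The path was expected to run through a single transition state in one continuous stage with no intermediate.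

Now we walk the path, and we need two conventions. For the energies, what follows is electronic energy at B3LYP-D3(BJ)/def2-SVP in the gas phase wherever nothing else is named, with each barrier counted from the minimum at the reactant end of the path. For the bonds, by bond order is meant the Wiberg bond order in the IAO basis, by charge the IAO charge.

We stop on the way up and look at the two ends of the six-atom ring, the ether link and the gap between the two carbon termini: 25% into the stretch of the path in which the bonds change, the electronic energy at B3LYP-D3(BJ)/def2-SVP in the gas phase stands at 22.6 kcal/mol above the minimum at the reactant end of the path; C5-C1 is 2.53 Å long (bond order 0.15), O9-C7 is 1.79 Å long (0.61).

Where does the top lie from here? In the calculation, the transition state comes at 39% of the stretch of the path in which the bonds change. At that summit the climb comes out as a barrier of 25.0 kcal/mol in electronic energy above the minimum at the reactant end of the path at B3LYP-D3(BJ)/def2-SVP in the gas phase. A single-point energy on the same geometry yields a barrier of 30.5 kcal/mol in electronic energy above the minimum at the reactant end of the path at ωB97M-V/def2-TZVP//B3LYP-D3(BJ)/def2-SVP in the gas phase. As to the height, the blind forecast of 28.0 kcal/mol for the barrier in electronic energy above the minimum at the reactant end of the path at B3LYP-D3(BJ)/def2-SVP in the gas phase was 3.0 kcal/mol too high. The blind forecast that the transition state would be early does not hold: judged by how far the bond changes have come, the transition state is central.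

Which of the two bonds has moved further there? The computed bond orders say that at the transition state, O9-C7 is further along than C5-C1. For the ether link, O9-C7 reaches half of its change at 34% of the stretch of the path in which the bonds change. For the carbon termini, C5-C1 reaches half of its change at 56% of that stretch. Turning to the sequence: the blind forecast that O9-C7 would change before C5-C1 along the path holds: along the path C5-C1 lags behind O9-C7.

Beyond the summit we keep our eyes on the same two distances and go to the product end of the stretch, where the aldehyde and the vinyl group of the drawing are what we look for: 97% into the stretch of the path in which the bonds change, the electronic energy at B3LYP-D3(BJ)/def2-SVP in the gas phase stands at 0.4 kcal/mol below the minimum at the reactant end of the path; C5-C1 is 1.71 Å long (bond order 0.87), O9-C7 is 2.50 Å long (0.03).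

One question remains, how the bond changes are spread over the walk: the blind forecast that the path would run in one stage holds: along the path the bonds change in one stage.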